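Both members carry the same skeleton. For the amino member the reactant is `C=[C:9]([O:4]C)/[CH:5]=[CH:3]\N`. Its product is `C=[C:9]=[CH:5][C@@H:3](N)[O:4]C`. A methoxy group is bonded through O4 to C9, and C9 is joined through C5 to C3. Between reactant and product the bond C9-O4 breaks and the bond C3-O4 forms. As drawn, C5-C3 drops to a single bond and C9-C5 rises to a double bond, giving an allene unit. The four reacting atoms C9, C5, C3 and O4 form a ring at the transition state. The one change in the pair is the group on C3, an amino group in one member and a methyl group in the other. For the methyl member the reactant is `C=[C:9]([O:4]C)/[CH:5]=[CH:3]\C`. The varied group thus sits directly on an atom that receives a new bond.

The forecaster pictured an oxygen that would carry extra negative charge at the transition state. It reasoned that the three carbon atoms would share a matching positive charge. The forecaster argued that the barrier should depend on how well the group on the receiving carbon supports positive charge there. The nitrogen lone pair was expected to spread that charge onto nitrogen, while the methyl group was expected to give only weak help. The forecaster concluded that the amino member should have the clearly lower barrier, since it thought donor support of such a cation to be a strong effect.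

On the convention of the energies: what follows is electronic energy at B3LYP-D3/TZVP in the gas phase wherever nothing else is named, with each barrier counted from the reactant as the data set optimised it on its own. The energies are the RGD1 data set's own, at B3LYP-D3/TZVP; the set assigned each saddle point to its reaction with a trained classifier and reports no path followed from any of them at a DFT level; bond orders and charges are ours, at B3LYP-D3(BJ)/def2-SVP on the data set's geometries. For the two barriers the calculation gives this result: the barrier in electronic energy at B3LYP-D3/TZVP in the gas phase (above the reactant as the data set optimised it on its own) of the amino member lies 4.4 kcal/mol below that of the methyl member. On which member lies where: the blind forecast that the amino member would have the lower barrier holds: the barrier in electronic energy at B3LYP-D3/TZVP in the gas phase (above the reactant as the data set optimised it on its own) for the methyl member, 78.1 kcal/mol, is higher than that for the amino member, 73.7 kcal/mol. On the size of the gap: the blind forecast of 8.0 kcal/mol for the gap by which the amino member would lie below the other, both barriers taken in electronic energy at B3LYP-D3/TZVP in the gas phase (above the reactant as the data set optimised it on its own), came out 3.6 kcal/mol too large.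

The two transition states can now be set side by side, and by bond order is meant the Wiberg bond order in the IAO basis, at B3LYP-D3(BJ)/def2-SVP on the data set's geometries. The varied group stands on C3. The bond to ask about next is C3-O4, for which the calculation finds that the share of its change in bond order that C3-O4 has made at the transition state of the amino member, 29%, is smaller than that at the transition state of the methyl member, 45%. For the breaking bond at the other side of the ring, the calculation finds that the share of its change in bond order that C9-O4 has made at the transition state of the methyl member, 59%, is smaller than that at the transition state of the amino member, 70%. Within the amino member itself, at the transition state of the amino member, C9-O4 is further along than C3-O4. Averaged over both bonds, the mean share of their change in bond order that the two forming and breaking bonds have made at the transition state of the methyl member, 52%, and that at the transition state of the amino member, 50%, are about the same, and the transition state is central in both members. On how evenly the two bonds change, the calculation finds that the synchronicity at the transition state of the amino member, 0.58, is smaller than that at the transition state of the methyl member, 0.86. For the product side the calculation finds that the reaction energy in electronic energy at B3LYP-D3/TZVP in the gas phase (between the molecules of the two sides, each as the data set optimised it on its own) for the methyl member, 15.3 kcal/mol, is lower than that for the amino member, 23.8 kcal/mol. What at the transition state goes with the barrier in this pair?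

In this pair the lower barrier in electronic energy at B3LYP-D3/TZVP in the gas phase goes with the larger share of its change in bond order that C9-O4 has made at the transition state.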